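Which bond in this molecule gives way first? Let us put the step on the board and read it: `C[N+:7](C)([CH2-:2])[CH2:6][CH2:1]C1CCC1>>C[N:7](C)[CH3:2].C1CC([CH:1]=[CH2:6])C1`. The step drawn here, read from left to right, is an alpha',beta elimination of a free ammonium ylide over five centres, the ylide carbon taking the beta hydrogen, giving an alkene and a tertiary amine.

We start on the left. N7 bears the formal positive charge and C2, bonded directly to it, bears the formal negative charge. N7 also carries two methyl groups and C6. C6 is joined to C1, and C1 holds H1 and a cyclobutyl group. Now we compare the right-hand side. H1-C2 forms, H1-C1 breaks and C6-N7 breaks, and C1-C6 rises to a double bond. That leaves C2 as a methyl group on a neutral nitrogen, with the alkene as a separate molecule.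

So we have one hydrogen in transit and one carbon leaving nitrogen. Does C6-N7 give way while H1 is still on C1, or does H1 travel along with it? We go to the transition state and look at the distances. The optimised structure has lengths of 2.23 Å for H1-C2 and 1.12 Å for H1-C1 and 1.92 Å for C6-N7 at the transition state. Back at the reactant end we have C6-N7 measuring 1.53 Å at the reactant end of the path and H1-C1 measuring 1.10 Å.

Distances alone leave the progress of each bond open, so we turn to bond orders. By bond order is meant the Wiberg bond order in the IAO basis, by charge the IAO charge, at B3LYP-D3(BJ)/def2-SVP. How far has each bond come? C6-N7 has covered 39% of the way to its product bond order at the transition state. Meanwhile H1-C2 has covered 6% of the way to its product bond order, and H1-C1 has covered 7% of the way to its product bond order. Comparing the two bonds that break, at the transition state, H1-C1 is less advanced than C6-N7. And where on the path does this structure lie? The transition state is early, and the three forming and breaking bonds have made 17% of their change in bond order on average at the transition state.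

What moves as the molecule crosses the saddle point? We find a single imaginary frequency of 239i cm-1. C6-N7 makes up 74% of the stretching of the three forming and breaking bonds in the imaginary mode, and H1-C2 makes up 25% of the stretching of the three forming and breaking bonds in the imaginary mode.

How do the charges on the carbons respond? For the carbon that takes the hydrogen we have C2 with a charge of -0.68 e at the reactant end of the path and C2 with a charge of -0.53 e at the transition state. For the carbon leaving nitrogen we have C6 with a charge of -0.15 e at the reactant end of the path and C6 with a charge of -0.28 e at the transition state.

Now we can ask how high the climb is. The level is ωB97M-V/def2-TZVP//B3LYP-D3(BJ)/def2-SVP in the gas phase and the energies are given in electronic energy with zero-point energy, unless something else is named; a barrier is counted from the reactant at its lowest located minimum. The calculation gives a barrier in electronic energy with zero-point energy above the reactant at its lowest located minimum at ωB97M-V/def2-TZVP//B3LYP-D3(BJ)/def2-SVP in the gas phase that comes to 13.8 kcal/mol. And where does the step end? It ends with a reaction energy of -39.9 kcal/mol in electronic energy with zero-point energy between the separate, relaxed molecules of the two sides at ωB97M-V/def2-TZVP//B3LYP-D3(BJ)/def2-SVP in the gas phase.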